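A: Start from the drawing. The reactant `C[C@H]1[C@@H:9](C#N)[N:2]1[CH3:4]` is a three-membered ring of one nitrogen and two carbons. The nitrogen N2 carries a methyl group, whose carbon is C4. One ring carbon, C9, carries the cyano group and the hydrogen H9. The other ring carbon carries a methyl group of its own.

B: And the labelled equation?

A: `C[C@@H]1[N:2]([CH3:4])[C@@H:9]1C#N>>C[C@@H]1[N+:2]([CH2-:4])=[C:9]1C#N.[H][H]`. H4 leaves C4, H9 leaves C9, and the two hydrogens join. So C4-H4 breaks, C9-H9 breaks, and H9-H4 forms.

B: What remains beside the dihydrogen `[H][H]`?

A: The product `[CH2-:4][N+:2]1=[C:9](C#N)[C@@H]1C`. The ring is still there. N2 is drawn with a positive formal charge and a double bond to C9, and C4 is drawn as a methylene end with a negative formal charge.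

B: C4 and C9 are both attached to N2, so the two hydrogens depart from carbons one atom apart. Before anything is computed for this molecule, which set of reactions can lend us numbers?

A: Let me lay that out.

The class is defined by the bonds that form, break and change their bond order (H9-H4 forms, C4-H4 and C9-H9 break, and N2-C4 changes its bond order), by one reactant molecule and by the data set of Grambow, Pattanaik and Green, computed anew at B3LYP-D3(BJ)/def2-SVP; nothing else is shared by rule.

The numbers of the class are counted over 35 of the reactions of this class from the data set of Grambow, Pattanaik and Green that we have computed anew, each with a path of our own that joins its two ends.

B: Geometry, then. How are the three bonds stretched at those saddle points?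

A: The set shows a median H9-H4 length of 0.90 Å at the transition states of the class and a median C9-H9 length of 1.72 Å. For the bond from C4 I can quote a 90th-percentile C4-H4 length of 2.01 Å.

B: What does that give as a forecast for our aziridine?

A: For the new bond, the class card's estimate of 0.90 Å for H9-H4 at the transition state, made without this reaction, came out exactly right. For the bond at the nitrogen's methyl carbon, the class card's estimate of 1.89 Å for C4-H4 at the transition state, made without this reaction, came out 0.04 Å too long. For the bond at the ring carbon, the class card's estimate of 1.72 Å for C9-H9 at the transition state, made without this reaction, came out 0.01 Å too long.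

B: Then give me the optimised saddle point itself.

A: It has 0.90 Å for H9-H4 and 1.85 Å for C4-H4 and 1.71 Å for C9-H9 at the transition state.

B: Which of the two breaking bonds is the more stretched?

A: C4-H4 at the transition state, 1.85 Å, is longer than C9-H9, 1.71 Å.

B: Length is one thing, progress another. How is progress judged?

A: By bond orders: the bond orders are of Wiberg's kind, in the IAO basis, at B3LYP-D3(BJ)/def2-SVP. On that scale, C4-H4 and C9-H9 are about equally far along at the transition state. Likewise, at the transition state, C9-H9 and H9-H4 are about equally far along.

B: Where on the path does the saddle point lie?

A: In the calculation, this is a late transition state.

B: Now the energies. State the convention.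

A: Here barriers are counted from the minimum at the reactant end of the path; unless something else is named they are given in electronic energy, in the gas phase, at ωB97M-V/def2-TZVP//B3LYP-D3(BJ)/def2-SVP.

B: How high do the barriers of the set lie?

A: The anchor is a median barrier of the class of 89.1 kcal/mol in electronic energy above the minimum at the reactant end of the path. The spread is marked at one end by a 10th-percentile barrier of the class of 78.1 kcal/mol. At the other end stands a 90th-percentile barrier of the class of 92.9 kcal/mol.

B: And the forecast for our case?

A: The class card's estimate of 89.1 kcal/mol for the barrier in electronic energy above the minimum at the reactant end of the path at ωB97M-V/def2-TZVP//B3LYP-D3(BJ)/def2-SVP in the gas phase, made without this reaction, came out 1.0 kcal/mol too high.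

B: How well does that way of forecasting do across the set?

A: The count yields a mean absolute error of 5.1 kcal/mol for the card's own estimate of the barrier in electronic energy (the median of the other members), each member left out in turn.

B: What does the molecule's own path show between its ends?

A: The computed path has a reaction energy of 73.0 kcal/mol in electronic energy between the minima at the two ends of the path at ωB97M-V/def2-TZVP//B3LYP-D3(BJ)/def2-SVP in the gas phase.

B: And the climb to the saddle point?

A: For this aziridine the calculation finds a barrier of 88.1 kcal/mol in electronic energy above the minimum at the reactant end of the path at ωB97M-V/def2-TZVP//B3LYP-D3(BJ)/def2-SVP in the gas phase.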